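How high is the barrier of this one step: `C1(=O)[C@]2([C@@]([CH:8]=[CH2:2])(CO1)C)C(C=C(c1ccccc1)O2)=O.[N+:9]([O-:5])#[C:6]c1ccc(cc1)F>>Fc1ccc(cc1)[C:6]1[CH2:2][C@H:8]([O:5][N:9]=1)[C@@]1([C@@]2(C(OC1)=O)C(=O)C=C(O2)c1ccccc1)C`?

The reaction is a cycloaddition of a nitrile oxide to a terminal alkene.

Notes on the structures, reading the left side. The reacting part of the substrate is its vinyl group. C2 is the methylene end, bonded to C8 and two hydrogens. C8 bears one hydrogen and is joined to a ring carbon that also carries the methyl group. That ring is five-membered and holds the ester group. A second five-membered ring shares a carbon with it and carries the phenyl group, but none of its atoms reacts in this step.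

In the fluorophenyl nitrile oxide, C6 bears the aryl ring and is triple-bonded to N9. N9 has the formal plus charge and is bonded to O5, which has the formal minus charge.

Now the right side. C2-C6 forms and C8-O5 forms. The product carries one new five-membered ring. Its members are C8, C2, C6, N9 and O5. C2-C8 drops to a single bond, and C6-N9 drops to a double bond. C8 is a new stereocentre in the product, and C6 keeps its aryl ring.

Open questions for the saddle point. How long are the new bonds there? How much bonding do they carry? What remains of the old multiple bonds? And which partner gives up charge? Energies and coordinates rest on OrbMol v2, which is a neural network potential. The potential approximates ωB97M-V/def2-TZVPD. A small network trained on like steps at the potential's target DFT level corrected geometries and energies alike.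

Lengths come next: the transition state has C2-C6 of length 2.19 Å and C8-O5 at 2.27 Å at the saddle point. Beside these stand C2-C6 measuring 1.50 Å at the path's product end and C8-O5 measuring 1.45 Å at the path's end.

For the bonding, the charges and the Wiberg bond orders are those of GFN2-xTB. The new bonds have a bond order of 0.26 for C2-C6 in the transition state and a bond order of 0.19 for C8-O5. The bonds of the reacting units show a bond order of 1.69 for C2-C8, a bond order of 2.06 for C6-N9 and a bond order of 1.38 for N9-O5.

On the charge question, the substrate has given up electron density at the transition state, and the fluorophenyl nitrile oxide has taken up electron density at the saddle point.

Now for the energies, and a note on their basis.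

For everything below, the measure is gas-phase electronic energy, from the separate molecules.

Back to the opening question: the calculation gives a 10.8 kcal/mol barrier. The barrier comes from one initial conformer.

And where does the step finish? The two sides differ by a -52.7 kcal/mol reaction energy between the separated, relaxed molecules of the two sides.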